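The forecaster thought at once of the empty p orbital on boron and the lone pair on the nitrile nitrogen. The step in question is `COc1ccc([B:7](C)[CH2:9][C:1]#[N:4])cc1>>COc1ccc([B:7](C)[N:4]=[C:1]=[CH2:9])cc1`. The step drawn here, read from left to right, is a 1,3 shift of boron from carbon to nitrogen in alpha-boryl nitriles.

What can be read off the drawing before anything is computed? B7 carries a methyl group and a para-methoxyphenyl ring, and on the left it is bonded to the methylene carbon C9. C9 is joined to C1, and C1 is joined to N4 by a triple bond. B7-N4 forms and B7-C9 breaks. C9-C1 gains double-bond character, and C1-N4 drops to a double bond.

Three things have to be known: how high the barrier is, how long the two boron bonds are at the saddle point, and where that saddle point lies on the path. What would a person with only the structures say? The forecaster pictured B7, C9, C1 and N4 in a four-membered cyclic arrangement. It reasoned that boron would accept density from the nitrogen lone pair while B7-C9 would be released into the developing pi system. The forecaster argued that the methoxy-bearing ring should push density into the boron p orbital and blunt its acceptor character. That blunting should raise the barrier. The forecaster inferred a figure for the barrier from this reasoning.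

And the position of the saddle point? The forecaster mistakenly assumed a weak boron-nitrogen interaction in the product, where B7-N4 is in fact a strong covalent bond. The forecaster expected that product to lie above the reactant in energy. It reasoned that the transition state should then be late. At that point B7-C9 should be stretched beyond a normal single bond. B7-N4 would be advanced but still longer than in the product.

Now the energies, which have to come first. What follows is electronic energy at ωB97M-V/def2-TZVP on geometries from B3LYP-D3(BJ)/def2-SVP in the gas phase, with each barrier counted from the reactant at its lowest located minimum, wherever nothing else is named. The calculation gives a barrier that comes to 28.9 kcal/mol above the reactant at its lowest located minimum, in electronic energy at ωB97M-V/def2-TZVP//B3LYP-D3(BJ)/def2-SVP in the gas phase. The blind forecast of 31.0 kcal/mol for the barrier in electronic energy above the reactant at its lowest located minimum at ωB97M-V/def2-TZVP//B3LYP-D3(BJ)/def2-SVP in the gas phase proved 2.1 kcal/mol too high. For the step as a whole, the computed balance is a 0.7 kcal/mol reaction energy between the reactant and the product, each at its lowest located minimum, in electronic energy at ωB97M-V/def2-TZVP//B3LYP-D3(BJ)/def2-SVP in the gas phase. What is the form of the path between the two ends? The path runs in one stage.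

How far apart do the atoms stand along it? The path opens with B7-C9 at 1.62 Å at the reactant end of the path. Then comes B7-C9 at 2.04 Å at the transition state. The forecast of 2.02 Å for B7-C9 proved 0.02 Å too short, which counts as a hit.

The nitrogen side needs its own answer. The optimised saddle-point structure has B7-N4 at 1.73 Å. The forecast of 1.88 Å for B7-N4 proved 0.15 Å too long, which counts as a hit. The path closes with B7-N4 at 1.41 Å at the product end of the path.

A distance is one measure, and a sceptic will want a second one. How far have the bonds changed in electronic terms? The charges are IAO charges and the bond orders are of Wiberg's kind, in the IAO basis, at B3LYP-D3(BJ)/def2-SVP. For the two boron bonds the calculation has a bond order of 0.57 for B7-N4 at the transition state and a bond order of 0.45 for B7-C9. In the chain between them stand a bond order of 1.37 for C9-C1 and a bond order of 2.22 for C1-N4.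

Has charge moved along with the boron? The calculation sets a charge of 0.30 e on B7 at the reactant end of the path beside a charge of 0.31 e on B7 at the transition state. On the carbon side stand a charge of -0.41 e on C9 at the reactant end of the path and a charge of -0.36 e on C9 at the transition state. On the nitrogen side stand a charge of -0.26 e on N4 at the reactant end of the path and a charge of -0.25 e on N4 at the transition state.

The last question needs the progress of each bond. B7-N4 stands at 46% of its change in bond order. B7-C9 stands at 58% of its change in bond order. On average the two forming and breaking bonds stand at 52% of their change in bond order, with a synchronicity of 0.88 at the transition state.

Where, then, does the saddle point lie? The blind forecast that the transition state would be late does not hold: the saddle point is central.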